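`COC(=O)N[c:4]1nc[cH:8][n:5][n:6]1.c1cncc([C:2]#[CH:9])c1`

C4-C9 and C8-C2 have to form, and C4-N6 and N5-C8 have to break, in `COC(=O)N[c:4]1nc[cH:8][n:5][n:6]1.c1cncc([C:2]#[CH:9])c1>>COC(=O)N[c:4]1nc[cH:8][c:2](-c2cccnc2)[cH:9]1.[N:5]#[N:6]`. I take the partners in turn. One is a six-membered ring with three ring nitrogens. Its ring carbon C4 carries an amino nitrogen with a methoxycarbonyl group, and C8 carries a hydrogen. The other partner is a terminal alkyne: C9 carries a hydrogen and C2 carries a pyridine ring. So N5 and N6 leave as dinitrogen, and C9 and C2 end up in a new ring. That new ring holds one nitrogen.

Now my questions. How high is the barrier of this step? Which number do I mean when I say "the barrier"? What becomes of it when I switch the kind of energy? What becomes of it when I switch the level, or the surrounding medium? And where does the step end?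

I name the step before I go on.

The step drawn here, read from left to right, is a Diels-Alder reaction of a triazine or pyridazine with an alkyne in which dinitrogen leaves in the same kinetic step. From the saddle point the path followed at this level leads down to the aromatic ring and dinitrogen and passes the bicyclic adduct's geometry without stopping at a minimum.

What follows is electronic energy at ωB97M-V/def2-TZVP on geometries from B3LYP-D3(BJ)/def2-SVP in the gas phase, with each barrier counted from the separated molecules, wherever nothing else is named.

I start from the bare electronic energy. The climb comes out as a barrier of 24.9 kcal/mol at ωB97M-V/def2-TZVP//B3LYP-D3(BJ)/def2-SVP in the gas phase, in electronic energy, above the separated molecules.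

Zero-point energy is the vibrational energy that a molecule keeps even at absolute zero. With that term in, I note a barrier of 25.2 kcal/mol at ωB97M-V/def2-TZVP//B3LYP-D3(BJ)/def2-SVP in the gas phase, in electronic energy with zero-point energy, above the separated molecules. Enthalpy is my next stop, and there I find a barrier of 24.8 kcal/mol at ωB97M-V/def2-TZVP//B3LYP-D3(BJ)/def2-SVP in the gas phase, in enthalpy, above the separated molecules. Free energy comes next, and I write down a barrier of 38.5 kcal/mol at ωB97M-V/def2-TZVP//B3LYP-D3(BJ)/def2-SVP in the gas phase, in free energy (harmonic, 1 atm), above the separated molecules. Then I turn to the low modes, which give a barrier of 39.6 kcal/mol at ωB97M-V/def2-TZVP//B3LYP-D3(BJ)/def2-SVP in the gas phase, in free energy (low modes after Grimme, 1 atm), above the separated molecules. The standard state is the last switch of this kind. I take the harmonic case again and get a barrier of 36.6 kcal/mol at ωB97M-V/def2-TZVP//B3LYP-D3(BJ)/def2-SVP in the gas phase, in free energy (harmonic, 1 M), above the separated molecules. Then I go back to the low-mode treatment and arrive at a barrier of 37.7 kcal/mol at ωB97M-V/def2-TZVP//B3LYP-D3(BJ)/def2-SVP in the gas phase, in free energy (low modes after Grimme, 1 M), above the separated molecules.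

I keep the geometries now and change the level. Side by side, the barrier in electronic energy above the separated molecules in the gas phase, always with the saddle point and the minima on both sides as optimised at B3LYP-D3(BJ)/def2-SVP, comes to 22.1 kcal/mol at B3LYP-D3(BJ)/def2-SVP, 31.0 kcal/mol at B3LYP/6-31G(d), 25.1 kcal/mol at ωB97X-D/def2-SVP and 24.9 kcal/mol at ωB97M-V/def2-TZVP. I take the shifts one at a time. Going from B3LYP-D3(BJ)/def2-SVP to B3LYP/6-31G(d)//B3LYP-D3(BJ)/def2-SVP, in electronic energy in the gas phase, raises the barrier, counted from the separated molecules, by 8.9 kcal/mol. Going from B3LYP-D3(BJ)/def2-SVP to ωB97X-D/def2-SVP//B3LYP-D3(BJ)/def2-SVP, in electronic energy in the gas phase, raises the barrier, counted from the separated molecules, by 3.0 kcal/mol.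

The surrounding medium is my last variation. Going from the gas phase to a conductor-like polarizable continuum model of acetonitrile at B3LYP-D3(BJ)/def2-SVP, in electronic energy, raises the barrier, counted from the separated molecules, by 2.0 kcal/mol, and going from the gas phase to the SMD (solvation model based on density) continuum model of acetonitrile at B3LYP-D3(BJ)/def2-SVP, in electronic energy, raises the barrier, counted from the separated molecules, by 4.7 kcal/mol. Going from the gas phase to a conductor-like polarizable continuum model of toluene at B3LYP-D3(BJ)/def2-SVP, in electronic energy, raises the barrier, counted from the separated molecules, by 1.1 kcal/mol, and going from the gas phase to the SMD (solvation model based on density) continuum model of toluene at B3LYP-D3(BJ)/def2-SVP, in electronic energy, raises the barrier, counted from the separated molecules, by 4.9 kcal/mol.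

That leaves the end of the path.

The step has a -94.5 kcal/mol reaction energy at B3LYP-D3(BJ)/def2-SVP in the gas phase, in electronic energy, between the minima at the two ends of the path.

It also has a -98.8 kcal/mol reaction energy at ωB97M-V/def2-TZVP//B3LYP-D3(BJ)/def2-SVP in the gas phase, in electronic energy, between the minima at the two ends of the path.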